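Which bonds change in this ylide, and what sits at the reacting atoms?

Look at the drawing: `COC(=O)C[CH-:1][N+:4](C)(C)[CH2:3][CH3:6]>>[CH2:6]=[CH2:3].COC(=O)C[CH2:1][N:4](C)C`. The reactant `[CH3:6][CH2:3][N+:4](C)(C)[CH-:1]CC(=O)OC` carries a formal positive charge on N4 and a formal negative charge on the neighbouring carbon C1. N4 bears two methyl groups, C1 and the ethyl group made of C3 and C6. C1 bears one hydrogen and a methylene carbon, and that methylene carbon is joined to the methyl ester group. C6 is the methyl end of the ethyl group, and H6 is one of its three hydrogens. The step drawn here, read from left to right, is an alpha',beta elimination of a free ammonium ylide over five centres, the ylide carbon taking the beta hydrogen, giving an alkene and a tertiary amine. The reacting atoms form a chain of five as drawn: C1, N4, C3, C6 and H6. H6 passes from C6 to C1: H6-C6 breaks and H6-C1 forms. C3-N4 breaks too, and C6-C3 rises to a double bond in ethene, `[CH2:6]=[CH2:3]`. The other product, `COC(=O)C[CH2:1][N:4](C)C`, is an amine and a methyl ester: N4, now uncharged, bears the two methyl groups and C1, and C1, also uncharged, is a methylene carbon with H6 as its second hydrogen.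

The level is B3LYP-D3(BJ)/def2-SVP throughout, and the kind of energy is electronic; each barrier stands above the reactant at its lowest located minimum; no structure was relaxed in a solvent model: each such model acts on the gas-phase geometries as they are. The barrier of this step is 13.1 kcal/mol in a conductor-like polarizable continuum model of acetonitrile, 14.6 kcal/mol in the SMD (solvation model based on density) continuum model of acetonitrile: the change of model shifts the barrier by +1.5 kcal/mol. Looking at all 35 counted steps of this class, the shift of the barrier has +1.5 kcal/mol as its median and +1.0 kcal/mol to +1.7 kcal/mol as the span of eight in ten; this step belongs to those counted and lies within that span. For a further step that belongs to this class, the class's rule gives that step's barrier in the SMD model of acetonitrile as the one in the conductor-like model of acetonitrile plus 1.5 kcal/mol, in most cases within 0.5 kcal/mol (so far does the span reach from its median); such a margin leaves each model's own error aside. Put to this step, the rule gives 13.1 kcal/mol plus 1.5 kcal/mol, or 14.6 kcal/mol: to the tenth the barrier computed in the SMD model of acetonitrile; had nothing been added, 1.5 kcal/mol would lie between the two.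

How often such an estimate holds was counted on some computed cases of the class; for further cases it may hold less often.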